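`COC(OC)/[CH:3]=[S+:6]/[O-:7].CC(=O)[C:8]#[CH:5]`

The bonds to be made and those to be reduced in order are C3-C8 and O7-C5 on the one side and C3-S6 and C8-C5 on the other, all of them in the reaction `COC(OC)/[CH:3]=[S+:6]/[O-:7].CC(=O)[C:8]#[CH:5]>>COC(OC)[C@@H:3]1[S:6][O:7][CH:5]=[C:8]1C(C)=O`. No bond is lost outright. Of the two partners, `COC(/[CH:3]=[S+:6]/[O-:7])OC` holds the chain of C3, S6 and O7: C3 carries one hydrogen and the dimethoxymethyl group, a double bond joins it to S6, and S6, with a formal positive charge, is joined by a single bond to O7, with a formal negative charge. The other partner, `[CH:5]#[C:8]C(C)=O`, holds the triple bond C8-C5: C8 carries the acetyl group and C5 carries one hydrogen. The ends of the chain are C3 and O7, and the ends of the triple bond are C8 and C5. The product as drawn gives the pairing: C3 meets C8, the carbon with the acetyl group, and O7 meets C5, the carbon with the hydrogen. C3-C8 and O7-C5 form in the same step. The product `COC(OC)[C@@H:3]1[S:6][O:7][CH:5]=[C:8]1C(C)=O` has a ring of five atoms, running C3, S6, O7, C5, C8 and back to C3. C3-S6 drops to a single bond. C8-C5 drops to a double bond, the one double bond of the ring. S6-O7 is drawn as a single bond on both sides of the arrow. The product is drawn with no formal charge on S6 or O7. C3 ends with four different substituents: its hydrogen, the dimethoxymethyl group, S6 and C8. It is drawn as a stereocentre. C5 keeps its hydrogen and C8 keeps its acetyl group. At the saddle point the reacting atoms C3, S6, O7, C5 and C8 form a ring of five atoms.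

Energies are electronic, at B3LYP-D3(BJ)/def2-SVP; the barrier is counted from the complex of the two partners; each number in a solvent rests on single points at the gas-phase geometries and is set against the gas phase; 0.5 kcal/mol or less counts as about the same. For this step the calculation gives a barrier of 14.9 kcal/mol in the gas phase. In the conductor-like model acetonitrile raises the barrier by 0.5 kcal/mol and toluene raises it by 0.3 kcal/mol: both count as about the same as in the gas phase. In SMD acetonitrile raises the barrier by 0.1 kcal/mol and toluene lowers it by 0.1 kcal/mol: both count as about the same as in the gas phase. Which of the two continuum models is used, the conductor-like one or SMD, moves the barrier by no more than 0.5 kcal/mol for either solvent. The charges are IAO charges. The labelled atoms are C3, S6 and O7 of the one partner and C8 and C5 of the other, the five atoms of the ring as drawn in the product; at them C3-C8 and O7-C5 form, C3-S6 drops to a single bond, C8-C5 drops to a double bond, and S6-O7 is drawn single on both sides. Signs aside, the labelled atoms bear 0.48 e less charge at the transition state than at the reactant end of the path. In every 100 steps computed alike whose labelled atoms bear over 0.10 e less charge, signs aside, at the transition state, acetonitrile in the conductor-like model lowers the barrier in 31, raises it in 34 and leaves it about the same in 35: this step belongs to the 35 with about the same barrier; in SMD acetonitrile leaves this step's barrier about the same. Oxidised sulfur needs a larger basis than def2-SVP. This step's gas-phase barrier is better taken from ωB97M-V/def2-TZVP, which on the same geometries gives 23.1 kcal/mol.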